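`[CH:7]#[N+:5][CH2-:3].CO/[CH:6]=[CH:8]/C=O`

Two bonds have to be made: C7-C6 forms and C3-C8 forms. No bond of either molecule is cut outright. The three-atom partner `[CH:7]#[N+:5][CH2-:3]` offers its ends C7 and C3, with N5 between them carrying the formal positive charge and C3 the negative one. The alkene `CO/[CH:6]=[CH:8]/C=O` offers C6, which bears the methoxy group, and C8, which bears the aldehyde group.

What comes out of this pairing? C7 is joined to C6 and C3 to C8, so a five-membered ring closes, C7-N5 drops from a triple to a double bond, and C6-C8 drops to a single bond. The ring is `CO[C@H:6]1[CH:7]=[N:5][CH2:3][C@@H:8]1C=O`, with methoxy and aldehyde groups on neighbouring ring carbons. The saddle point located for this step has the aldehyde carbonyl group turned s-trans to the reacting C6-C8 double bond.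

How high does that saddle point lie above the two free molecules? An energy needs a convention, and here the level is B3LYP-D3(BJ)/def2-SVP in the gas phase and the energies are given in electronic energy, unless something else is named; a barrier is counted from the separated molecules. The optimisation of the saddle point and of the minima on both sides yields a barrier in electronic energy above the separated molecules at B3LYP-D3(BJ)/def2-SVP in the gas phase that comes to 5.3 kcal/mol. The ring closure itself comes with a -57.4 kcal/mol reaction energy in electronic energy between the separate, relaxed molecules of the two sides at B3LYP-D3(BJ)/def2-SVP in the gas phase.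

How far does the barrier differ when the same structures are evaluated by single points at other levels? Begin with the levels nearest in name. One of them gives a barrier in electronic energy above the separated molecules at B3LYP/def2-SVP//B3LYP-D3(BJ)/def2-SVP in the gas phase that comes to 12.0 kcal/mol. Set against the geometry's own level, in electronic energy in the gas phase, the change from B3LYP-D3(BJ)/def2-SVP to B3LYP/def2-SVP//B3LYP-D3(BJ)/def2-SVP raises the barrier, counted from the separated molecules, by 6.8 kcal/mol.

What does the Pople basis set in the list give? The single points there lead to a barrier in electronic energy above the separated molecules at B3LYP/6-31G(d)//B3LYP-D3(BJ)/def2-SVP in the gas phase that comes to 10.5 kcal/mol. In electronic energy in the gas phase, the change from B3LYP-D3(BJ)/def2-SVP to B3LYP/6-31G(d)//B3LYP-D3(BJ)/def2-SVP raises the barrier, counted from the separated molecules, by 5.2 kcal/mol.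

Next in the list stands a different hybrid with the same basis set as the geometry. The result is a barrier in electronic energy above the separated molecules at PBE0-D3(BJ)/def2-SVP//B3LYP-D3(BJ)/def2-SVP in the gas phase that comes to 3.8 kcal/mol, beside a -67.1 kcal/mol reaction energy in electronic energy between the separate, relaxed molecules of the two sides at PBE0-D3(BJ)/def2-SVP//B3LYP-D3(BJ)/def2-SVP in the gas phase. In electronic energy in the gas phase, the change from B3LYP-D3(BJ)/def2-SVP to PBE0-D3(BJ)/def2-SVP//B3LYP-D3(BJ)/def2-SVP lowers the barrier, counted from the separated molecules, by 1.5 kcal/mol.

Two levels of a further family remain. For the triple-zeta one the answer is a barrier in electronic energy above the separated molecules at M06-2X/def2-TZVP//B3LYP-D3(BJ)/def2-SVP in the gas phase that comes to 7.6 kcal/mol. In electronic energy in the gas phase, the change from B3LYP-D3(BJ)/def2-SVP to M06-2X/def2-TZVP//B3LYP-D3(BJ)/def2-SVP raises the barrier, counted from the separated molecules, by 2.4 kcal/mol.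

And the remaining level, with diffuse functions in its basis set? The energies at this level amount to a barrier in electronic energy above the separated molecules at M06-2X/6-311+G(d,p)//B3LYP-D3(BJ)/def2-SVP in the gas phase that comes to 5.9 kcal/mol. In electronic energy in the gas phase, the change from B3LYP-D3(BJ)/def2-SVP to M06-2X/6-311+G(d,p)//B3LYP-D3(BJ)/def2-SVP moves the barrier, counted from the separated molecules, by 0.7 kcal/mol, which counts as about the same.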